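Which bonds have to be made and broken in `CC[N+:3](=[CH2:2])[O-:1].C[C:7]#[CH:5]>>CC[N:3]1[CH2:2][C:7](C)=[CH:5][O:1]1`? C2-C7 and O1-C5 form, two new bonds. Nothing in the drawing breaks outright: C2-N3 drops to a single bond and C7-C5 drops to a double bond. The step drawn here, read from left to right, is a 1,3-dipolar cycloaddition of a nitrone to an alkyne. Check the structures before trusting any number. The methyl group stands on C7, the ethyl group stands on N3, and C5 carries a hydrogen at the end of the alkyne. C2 bonds to C7 and C5 bonds to O1, so the product `CC[N:3]1[CH2:2][C:7](C)=[CH:5][O:1]1` holds a five-membered ring of O1, N3, C2, C7 and C5.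

At the saddle point between these two sides, the reacting atoms form a ring of five atoms. That saddle point and the minima on both sides were optimised at B3LYP-D3(BJ)/def2-SVP; each other level in what follows is a single point on those geometries. What has to be known, then? How high does the saddle point stand at each level? What reaction energy does each level give? And by how much does each barrier differ from the one at the geometry's own level? Every energy needs its terms named. What follows is electronic energy at B3LYP-D3(BJ)/def2-SVP in the gas phase wherever nothing else is named, with each barrier counted from the separated molecules.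

Start with the height of the saddle point. In the calculation, keeping the structures of the saddle point and of the minima on both sides as B3LYP-D3(BJ)/def2-SVP gave them, the barrier in electronic energy above the separated molecules in the gas phase is 12.0 kcal/mol at B3LYP-D3(BJ)/def2-SVP, 16.8 kcal/mol at B3LYP/6-31G(d), 11.1 kcal/mol at B3LYP-D3(BJ)/6-31G(d), 13.4 kcal/mol at M06-2X/6-31G(d), 17.6 kcal/mol at M06-2X/def2-TZVP and 14.0 kcal/mol at PBE0-D3(BJ)/def2-TZVP.

Now the two ends of the step: how much energy separates them at each level? The geometry's own level brings a reaction energy of -47.8 kcal/mol in electronic energy between the separate, relaxed molecules of the two sides at B3LYP-D3(BJ)/def2-SVP in the gas phase. The first single point yields a reaction energy of -45.3 kcal/mol in electronic energy between the separate, relaxed molecules of the two sides at B3LYP/6-31G(d)//B3LYP-D3(BJ)/def2-SVP in the gas phase. The second yields a reaction energy of -50.3 kcal/mol in electronic energy between the separate, relaxed molecules of the two sides at B3LYP-D3(BJ)/6-31G(d)//B3LYP-D3(BJ)/def2-SVP in the gas phase. The third brings a reaction energy of -54.2 kcal/mol in electronic energy between the separate, relaxed molecules of the two sides at M06-2X/6-31G(d)//B3LYP-D3(BJ)/def2-SVP in the gas phase. Then comes a reaction energy of -45.8 kcal/mol in electronic energy between the separate, relaxed molecules of the two sides at M06-2X/def2-TZVP//B3LYP-D3(BJ)/def2-SVP in the gas phase. The calculation closes the series with a reaction energy of -49.9 kcal/mol in electronic energy between the separate, relaxed molecules of the two sides at PBE0-D3(BJ)/def2-TZVP//B3LYP-D3(BJ)/def2-SVP in the gas phase.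

The remaining question is the size of each shift against the geometry's own level, taken in the same order. Going from B3LYP-D3(BJ)/def2-SVP to B3LYP/6-31G(d)//B3LYP-D3(BJ)/def2-SVP, in electronic energy in the gas phase, raises the barrier, counted from the separated molecules, by 4.8 kcal/mol. For the next level, going from B3LYP-D3(BJ)/def2-SVP to B3LYP-D3(BJ)/6-31G(d)//B3LYP-D3(BJ)/def2-SVP, in electronic energy in the gas phase, moves the barrier, counted from the separated molecules, by 1.0 kcal/mol, which counts as about the same. For the level after that, going from B3LYP-D3(BJ)/def2-SVP to M06-2X/6-31G(d)//B3LYP-D3(BJ)/def2-SVP, in electronic energy in the gas phase, raises the barrier, counted from the separated molecules, by 1.4 kcal/mol. Then, going from B3LYP-D3(BJ)/def2-SVP to M06-2X/def2-TZVP//B3LYP-D3(BJ)/def2-SVP, in electronic energy in the gas phase, raises the barrier, counted from the separated molecules, by 5.5 kcal/mol. And finally, going from B3LYP-D3(BJ)/def2-SVP to PBE0-D3(BJ)/def2-TZVP//B3LYP-D3(BJ)/def2-SVP, in electronic energy in the gas phase, raises the barrier, counted from the separated molecules, by 1.9 kcal/mol.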